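`C[C:9](C)=[C:2](O)/[CH:6]=[CH:1]\O`

Four carbon atoms, C9, C2, C6 and C1, make up the ring of reacting atoms at the saddle point. In the reactant `C[C:9](C)=[C:2](O)/[CH:6]=[CH:1]\O` they stand as an open chain: C9 carries two methyl groups, C2 and C1 each carry a hydroxyl group, and C6 bears a hydrogen atom.

What has to happen for the product `C[C:9]1(C)[C:2](O)=[CH:6][CH:1]1O` to arise? The two chain ends must meet, and C9-C1 forms. Inside the chain the drawn bonds change places. C2-C9 drops to a single bond, C2-C6 rises to a double bond, and C1-C6 drops to a single bond. The whole step reads `C[C:9](C)=[C:2](O)/[CH:6]=[CH:1]\O>>C[C:9]1(C)[C:2](O)=[CH:6][CH:1]1O`.

Where do the structures come from? The saddle point and the minima on both sides of it were optimised at B3LYP-D3(BJ)/def2-SVP in the gas phase. Every other level named below is an energy evaluation on those same structures.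

How are the energies counted? Here a convention is needed: what follows is electronic energy at B3LYP-D3(BJ)/def2-SVP in the gas phase wherever nothing else is named, with each barrier counted from the minimum at the reactant end of the path.

How high is the saddle point above the open chain at the geometry's own level, and what do the other two levels give for it? For this ring closure, keeping the structures of the saddle point and of the minima on both sides as B3LYP-D3(BJ)/def2-SVP gave them, the barrier in electronic energy above the minimum at the reactant end of the path in the gas phase is 49.2 kcal/mol at B3LYP-D3(BJ)/def2-SVP, 50.1 kcal/mol at B3LYP/def2-SVP and 52.9 kcal/mol at M06-2X/def2-TZVP.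

What does the closed product cost against the open chain? At the geometry's own level the calculation finds a reaction energy in electronic energy between the minima at the two ends of the path at B3LYP-D3(BJ)/def2-SVP in the gas phase that comes to 8.4 kcal/mol. With the dispersion term left out there is a reaction energy in electronic energy between the minima at the two ends of the path at B3LYP/def2-SVP//B3LYP-D3(BJ)/def2-SVP in the gas phase that comes to 9.0 kcal/mol. The third level yields a reaction energy in electronic energy between the minima at the two ends of the path at M06-2X/def2-TZVP//B3LYP-D3(BJ)/def2-SVP in the gas phase that comes to 6.8 kcal/mol.

How much of the barrier belongs to the dispersion term? Here, at B3LYP-D3(BJ)/def2-SVP, in electronic energy, the D3(BJ) dispersion term moves the barrier, counted from the minimum at the reactant end of the path, by 1.0 kcal/mol, which counts as about the same.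

What is the shift against the geometry's own level for the remaining one? For this saddle point, going from B3LYP-D3(BJ)/def2-SVP to M06-2X/def2-TZVP//B3LYP-D3(BJ)/def2-SVP, in electronic energy in the gas phase, raises the barrier, counted from the minimum at the reactant end of the path, by 3.7 kcal/mol.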